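`C1[CH:1]=[CH:8][CH:3]=[CH:5]1.C[CH:9]=[S:6]`

A methyl group sits on the thiocarbonyl carbon C9, and a ring methylene stands next to both diene ends, C1 and C5, in `C1[CH:1]=[CH:8][CH:3]=[CH:5]1.C[CH:9]=[S:6]>>C[C@@H:9]1[C@H:1]2C[C@H:5]([CH:3]=[CH:8]2)[S:6]1`. The step drawn here, read from left to right, is a hetero-Diels-Alder reaction of a diene with a thiocarbonyl compound. The diene `[CH:8]1=[CH:1]C[CH:5]=[CH:3]1` is cyclopentadiene, a five-membered carbon ring holding the double bonds C1-C8 and C3-C5, linked through the single bond C8-C3. The partner `C[CH:9]=[S:6]` is thioacetaldehyde, whose double bond C9-S6 joins carbon to sulfur; C9 also bears one hydrogen. Two bonds form, C1-C9 and C5-S6, and none breaks. C9-S6 drops to a single bond, C1-C8 drops to a single bond and C3-C5 drops to a single bond, while C8-C3 rises to a double bond. The product `C[C@H:9]1[S:6][C@H:5]2[CH:3]=[CH:8][C@@H:1]1C2` is a bicyclic sulfide: a six-membered ring of C1, C9, S6, C5, C3 and C8, with the methylene bridging C1 and C5. The methyl group stands on the ring carbon C9, beside S6. Electronic energies in the gas phase are used throughout; by reaction energy is meant the difference between the separate, relaxed molecules of the two sides; both levels are run on one set of geometries, from B3LYP-D3(BJ)/def2-SVP. At B3LYP-D3(BJ)/def2-SVP this step's reaction energy is -29.8 kcal/mol; at ωB97M-V/def2-TZVP it is -32.1 kcal/mol, a shift of -2.3 kcal/mol. Within the class, over 160 counted steps, the shift has a median of -3.8 kcal/mol, eight of ten from -5.9 kcal/mol to -1.6 kcal/mol; this step is among those counted and lies inside that span. With a further step of this class in hand, the class's rule gives that step's reaction energy at ωB97M-V/def2-TZVP as the one at B3LYP-D3(BJ)/def2-SVP less 3.8 kcal/mol; 2.2 kcal/mol is the margin, as far as that span reaches from the median; the margin is on the shift between the two levels alone, not on how accurate either level is; the margin, 2.2 kcal/mol, is more than half of the median's 3.8 kcal/mol: the rule tells which way the reaction energy shifts rather than by how much. For this step the rule yields -29.8 kcal/mol less 3.8 kcal/mol, that is -33.6 kcal/mol; the value computed at ωB97M-V/def2-TZVP is -32.1 kcal/mol; the two values lie 1.5 kcal/mol apart, inside the margin; if the 3.8 kcal/mol is left out, the gap comes to 2.3 kcal/mol.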